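What could the forecaster see, and what not? No number of the calculation reached it. It had the drawn reaction, `N=[CH2:5].[H]/N=C\[N:7]=[C:3]=[NH:2]>>[H]/N=C\[NH:7][C:3](=[N:2]/[H])/[CH:5]=N/[H]`, with the list of bonds that change, the level and the medium. Partner A is `[CH2:5]=N`, which bears C5 and H5, and partner B is `[H]/N=C\[N:7]=[C:3]=[NH:2]`, which bears N2, C3 and N7.

In the drawing, C3-C5 forms, N7-H5 forms, C5-H5 breaks and N7-C3 drops to a single bond. The transition state holds a ring of four atoms, and one changing bond lies outside that ring.

The forecaster reasoned that H5 would move straight from C5 to N7 in the same transition state that builds C3-C5. It expected this four-centre arrangement to force poor orbital overlap and an awkward geometry. It also reasoned that the carbon-hydrogen bond on an imine carbon would be strong and unactivated, and that breaking it would cost dearly. The forecaster concluded that this arrangement would govern the barrier, and it guessed a figure for that barrier. The forecaster expected C3-C5 to be partway formed at the transition state, and it guessed a length for that bond. It expected C5-H5 to be clearly stretched yet unbroken, and it guessed a length there too. The forecaster judged that making and breaking would both be incomplete, and that the transition state would be central.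

Testing any of this requires one thing first: does a single saddle point join the two ends? Along the path the bonds change in one stage, and the optimised structure has a single imaginary frequency of 1795i cm-1. Which bonds carry that motion? C5-H5 makes up 56% of the stretching of the three forming and breaking bonds in the imaginary mode, and N7-H5 makes up 43% of the stretching of the three forming and breaking bonds in the imaginary mode. For the carbons, C3-C5 makes up 1% of the stretching of the three forming and breaking bonds in the imaginary mode.

How high is the climb? A height has to be defined before it can be read. The level is M06-2X/def2-TZVP//B3LYP-D3(BJ)/def2-SVP in the gas phase and the energies are given in electronic energy, unless something else is named; a barrier is counted from the complex of the two partners. A first figure is a barrier in electronic energy above the separated molecules at B3LYP-D3(BJ)/def2-SVP in the gas phase that comes to 64.2 kcal/mol. The figure to weigh is a barrier in electronic energy above the complex of the two partners at M06-2X/def2-TZVP//B3LYP-D3(BJ)/def2-SVP in the gas phase that comes to 76.8 kcal/mol. The blind forecast of 45.0 kcal/mol for the barrier in electronic energy above the complex of the two partners at M06-2X/def2-TZVP//B3LYP-D3(BJ)/def2-SVP in the gas phase was 31.8 kcal/mol too low.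

Where does the path end? The calculation arrives at a reaction energy in electronic energy between the minima at the two ends of the path at M06-2X/def2-TZVP//B3LYP-D3(BJ)/def2-SVP in the gas phase that comes to -26.2 kcal/mol. And what does the distortion of each partner cost? The electronic distortion energy of partner B at B3LYP-D3(BJ)/def2-SVP in the gas phase, 30.0 kcal/mol, is larger than that of partner A, 20.9 kcal/mol. Next comes an electronic interaction energy of 13.2 kcal/mol between the two distorted partners at the transition state at B3LYP-D3(BJ)/def2-SVP in the gas phase.

Now the geometry. How close do the two carbons stand? The computed path has C3-C5 measuring 1.50 Å at the product end of the path and C3-C5 measuring 1.83 Å at the transition state. The forecast of 2.05 Å for C3-C5 was 0.22 Å too long.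

And the bond that has to go? The path starts from C5-H5 measuring 1.10 Å at the reactant end of the path and passes through C5-H5 measuring 1.32 Å at the transition state. On this stretched bond, the forecast of 1.35 Å for C5-H5 was 0.03 Å too long, which counts as a hit. What of the hydrogen's arrival at N7? Here the optimised structure has N7-H5 measuring 1.43 Å, and the path ends with N7-H5 measuring 1.02 Å at the product end of the path.

Lengths give positions, so the bond orders come next. The charges are IAO charges and the bond orders are of Wiberg's kind, in the IAO basis, at B3LYP-D3(BJ)/def2-SVP. The structure shows C3-C5 with a bond order of 0.50 at the transition state, C5-H5 with a bond order of 0.42 and N7-H5 with a bond order of 0.31. Around C3 stand N7-C3 with a bond order of 1.41 and C3-N2 with a bond order of 1.86.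

How far has each bond come? C3-C5 has made 50% of its change in bond order, and C5-H5 has made 55% of its change in bond order. At the transition state, C5-H5 and C3-C5 are about equally far along. For the hydrogen's new partner, N7-H5 has made 36% of its change in bond order at the transition state. The three forming and breaking bonds have made 47% of their change in bond order on average. As to the place of this structure on the path, the blind forecast that the transition state would be central holds: this is a central transition state.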